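Only one bond has to be broken in `C[Si](C)(C)C[C@@:7]1(F)[CH:6]=[CH:9][C:1]1=O>>C[Si](C)(C)C/[C:7](F)=[CH:6]/[CH:9]=[C:1]=O`, namely C1-C7, and none has to be made between atoms that were apart. The step drawn here, read from left to right, is an electrocyclic ring opening of a cyclobutenone to a vinylketene. The reactant is a four-membered cyclic ketone with one carbon-carbon double bond in the ring. C1 carries the carbonyl oxygen and is bonded to C7 and C9. C9 and C6 are the two carbons of the ring double bond, each with one hydrogen. C7 is the saturated ring carbon, a stereocentre drawn with a defined configuration, and it bears fluorine and a trimethylsilylmethyl group. The product is an open chain that runs from C7 through C6 and C9 to C1 and ends in the carbonyl oxygen. C6-C7 rises to a double bond, C9-C6 drops to a single bond, and C1-C9 rises to a double bond. C1 then carries two double bonds, one to C9 and one to oxygen. In the product C7 is no stereocentre: it is a carbon of the C6-C7 double bond, and the drawing puts its fluorine cis to C9 across that bond. All energies are electronic energies in the gas phase; only the level of the energy changes: the geometries are those of B3LYP-D3(BJ)/def2-SVP; reaction energies are differences between the minima at the two ends of the path. At B3LYP-D3(BJ)/def2-SVP this step's reaction energy is -9.1 kcal/mol; at B3LYP-D3(BJ)/def2-TZVP it is -10.3 kcal/mol, a shift of -1.2 kcal/mol. For this class (127 counted steps), the shift has a median of -1.7 kcal/mol, eight of ten from -2.2 kcal/mol to -1.0 kcal/mol; this step, one of those counted, lies inside that span. Given a further step of the class, the estimate of the reaction energy at B3LYP-D3(BJ)/def2-TZVP is the value at B3LYP-D3(BJ)/def2-SVP less 1.7 kcal/mol, usually to within 0.7 kcal/mol, as far as that span reaches from the median; such a margin covers the move from one level to the other and says nothing of the error left at the second. On this step: -9.1 kcal/mol less 1.7 kcal/mol gives -10.8 kcal/mol; at B3LYP-D3(BJ)/def2-TZVP the calculation gives -10.3 kcal/mol, a gap of 0.5 kcal/mol, inside the margin.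

How often such an estimate holds was counted on some computed cases of the class; for further cases it may hold less often.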